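What can be read off before any energy? As drawn, `C=C[N:2]=[N+:5]=[N-:6].CO[C:8](C)=[CH2:7]>>C=C[N:2]1[N:5]=[N:6][C@@:8](C)(OC)[CH2:7]1` shows the groups around the reacting atoms: C8 carries a methyl group and a methoxy group, while C7 is a bare methylene end. In the second member, `[CH2:7]=[C:8](C)C(C)C` has an isopropyl group on C8 in place of the methoxy group, and the azide `C=C[N:2]=[N+:5]=[N-:6]` stays the same. In both members N2-C7 and N6-C8 form, and a ring of five atoms closes. The change sits directly on C8, an atom that gains a bond.

What would one expect from these structures alone? The forecaster reasoned that the azide would act as the electron-poor partner. It expected the oxygen lone pair to raise the filled orbital of the alkene and tighten the interaction with the empty azide orbital. It also expected positive character to build at C8, and that oxygen should stabilise this better than an isopropyl group would. The forecaster thought a branched isopropyl group would hamper the approach of N6 more than a methoxy group. The forecaster concluded that the methoxy member would have the lower barrier and guessed a size for the gap.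

Unless something else is named, an energy here is an electronic energy at ωB97M-V/def2-TZVP on geometries from B3LYP-D3(BJ)/def2-SVP in the gas phase and a barrier is counted from the separated molecules. On the direction of the effect, the blind forecast that the methoxy member would have the lower barrier does not hold: the barrier in electronic energy above the separated molecules at ωB97M-V/def2-TZVP//B3LYP-D3(BJ)/def2-SVP in the gas phase for the isopropyl member, 21.1 kcal/mol, is lower than that for the methoxy member, 27.7 kcal/mol. The blind forecast of 4.0 kcal/mol for the gap by which the methoxy member would lie below the other, both barriers taken in electronic energy above the separated molecules at ωB97M-V/def2-TZVP//B3LYP-D3(BJ)/def2-SVP in the gas phase, came out 10.6 kcal/mol too large.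

What, then, does the change do to the barrier? The barrier in electronic energy above the separated molecules at ωB97M-V/def2-TZVP//B3LYP-D3(BJ)/def2-SVP in the gas phase of the isopropyl member lies 6.6 kcal/mol below that of the methoxy member.

That number alone says nothing about the transition states, so they have to be examined. Charges are IAO charges and bond orders are Wiberg bond orders in the IAO basis, at B3LYP-D3(BJ)/def2-SVP. Where on the path does each one stand? The transition state is early in both members. How far have the forming bonds come, and how evenly? The two members are about the same in the mean share of their change in bond order that the two forming bonds have made, the charge on N2 and the synchronicity, all at the transition state.

What remains is the charge on the atoms of the new bonds. The atom to question is the carrier of the changed group. At that carbon, the charge on C8 at the transition state of the isopropyl member, 0.03 e, is more negative than that at the transition state of the methoxy member, 0.21 e. Its partner in the new bond is the azide terminus, where the charge on N6 at the transition state of the methoxy member, -0.20 e, is more negative than that at the transition state of the isopropyl member, -0.16 e. Then the methylene end: the charge on C7 at the transition state of the methoxy member, -0.28 e, is more negative than that at the transition state of the isopropyl member, -0.25 e.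

Where does each member finish? The reaction energy in electronic energy between the separate, relaxed molecules of the two sides at ωB97M-V/def2-TZVP//B3LYP-D3(BJ)/def2-SVP in the gas phase for the methoxy member, -30.8 kcal/mol, is higher than that for the isopropyl member, -35.3 kcal/mol.

One check is left: what do the two barriers come to with the method that supplied the geometries? The barrier in electronic energy above the separated molecules at B3LYP-D3(BJ)/def2-SVP in the gas phase for the isopropyl member, 14.2 kcal/mol, is lower than that for the methoxy member, 20.3 kcal/mol.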